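`c1cc([C@@H:7]([O:2][CH:3]=[CH2:1])[CH:5]=[CH2:4])ccn1`

Look at one carbon, C7: in the first reactant, `[CH2:1]=[CH:3][O:2][C@@H:7]([CH:5]=[CH2:4])c1ccncc1`, it carries a 4-pyridyl group, and in the second, `[CH2:1]=[CH:3][O:2][C@@H:7]([CH:5]=[CH2:4])Cc1ccccc1`, a benzyl group. That is the whole change. In the benzyl member a methylene stands between C7 and the ring, while in the 4-pyridyl member the ring is joined to C7 directly.

What happens in this step? You can read it off the labels: `c1cc([C@@H:7]([O:2][CH:3]=[CH2:1])[CH:5]=[CH2:4])ccn1>>c1cc(/[CH:7]=[CH:5]\[CH2:4][CH2:1][CH:3]=[O:2])ccn1`. C1-C4 forms and O2-C7 breaks. C3-O2 rises to a double bond and C7-C5 rises to a double bond, while C1-C3 and C5-C4 each drop to a single bond. Where does the varied group sit, then? Directly on C7, an atom that loses a bond, and in the product that same carbon is part of the new alkene.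

That leaves you with three questions. What does the swap do to the barrier? Does the breaking bond at C7 respond? And does C1-C4, which does not touch C7, respond too?

Take the barrier, and fix the convention before any energy: barriers are counted from the reactant at its lowest located minimum; unless something else is named they are given in electronic energy, in the gas phase, at ωB97M-V/def2-TZVP//B3LYP-D3(BJ)/def2-SVP. Now the comparison itself: going from the 4-pyridyl member to the benzyl member raises the barrier in electronic energy above the reactant at its lowest located minimum at ωB97M-V/def2-TZVP//B3LYP-D3(BJ)/def2-SVP in the gas phase by 1.2 kcal/mol, from 32.1 kcal/mol to 33.3 kcal/mol.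

Next, the two transition states, where the reacting atoms form a ring of six atoms in a chair. To talk about how far a bond has come, you need a measure: the bond orders are of Wiberg's kind, in the IAO basis, at B3LYP-D3(BJ)/def2-SVP. Which bond do you ask about now? O2-C7, the one at the carbon that carries the group, and the calculation finds that the two members are about the same in the O2-C7 distance, the share of its change in bond order that C1-C4 has made and the share of its change in bond order that O2-C7 has made, all at the transition state.

Now turn to the new bond at the other end of the ring. C1-C4 at the transition state of the benzyl member, 2.38 Å, is shorter than that bond at the transition state of the 4-pyridyl member, 2.43 Å.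

Which of the two bonds has come further within each member? Take them in turn. O2-C7 is further along than C1-C4 at the transition state of the 4-pyridyl member. O2-C7 is further along than C1-C4 at the transition state of the benzyl member.

Where do these saddle points stand on the path? The transition state is central in both members.

And where does the step end, with O2 on C3 as an aldehyde? The reaction energy in electronic energy between the separate, relaxed molecules of the two sides at ωB97M-V/def2-TZVP//B3LYP-D3(BJ)/def2-SVP in the gas phase for the 4-pyridyl member, -18.0 kcal/mol, and that for the benzyl member, -17.3 kcal/mol, are about the same.

Finally, judge for yourself how far the effect hangs on the method, from the pair of barriers at the method that produced the geometries: the barrier in electronic energy above the reactant at its lowest located minimum at B3LYP-D3(BJ)/def2-SVP in the gas phase for the benzyl member, 27.3 kcal/mol, is higher than that for the 4-pyridyl member, 25.8 kcal/mol.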